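Here is the step, for your notes: `[Ni:5](<-[P:2](C)(C)C)([CH2:6][CH2:4]c1cc(cc(c1)Cl)Sc1cc2c(nc(nc2N)N)cc1)[Br:3]>>[NiH:5]<-1(<-[CH:4](=[CH2:6]1)c1cc(cc(c1)Cl)Sc1ccc2nc(N)nc(c2c1)N)([Br:3])<-[P:2](C)(C)C`. Begin at the far end of the drawing, with the diaminoquinazoline, a benzene ring fused to a ring holding nitrogen atoms, with its amino groups on that second ring. A thioether sulfur links this fused system to a second benzene ring, which also carries a chlorine atom. That ring sits on C4, C4 carries H4 and is bonded to C6, and C6 sits on Ni5, the metal we came for. At the start Ni5 holds trimethylphosphine and bromide. The drawing shows a beta-hydride elimination at nickel. As the drawing has it, Ni5-H4 forms while C4-H4 breaks; C4 joins Ni5 as part of the bound alkene. The source of both geometries and energies is the neural network potential OrbMol v2. It is not drawn, but at the start H4 and C4 are already held by Ni5, an agostic contact.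

The forecaster was given the structures, the type of step, the method and a remark on the start, but no number. The forecaster read the start as a structure already held, with much of the cost of bringing H4 to Ni5 paid, and took the barrier to cover only the remaining transfer, which had to be small. Nickel, a compact first-row metal with a modest bond to hydrogen, seemed to it a metal of shallow transfers. Bromide, in its view, kept the neutral metal moderately electrophilic and did not oppose the hydride forming there, while the strongly donating phosphine weakened Ni5-C6 and helped C6 slip into a side-on hold. The aryl ring on C4 was taken to ease the growing alkene, and the chloro and thioether groups and the distant diamine were given little or no part. The same ring crowded C4 somewhat and steadied the start, so the barrier was not thought negligible. The forecaster placed the saddle point late, with H4 largely on Ni5 and C4-H4 stretched well beyond an ordinary bond.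

Now for the calculation. How far did H4 travel on its way to Ni5? Ni5-H4 goes from 1.60 Å through 1.45 Å at the saddle point to 1.44 Å. For Ni5-H4 in the transition state the forecast was 1.48 Å, 0.03 Å too long. C4-H4 is 1.23 Å at the start. The saddle-point length of C4-H4 is left out, as the method fixes it less well. Ni5-C4 is 2.10 Å at the start. Next comes the carbon chain and the rest of the metal's surroundings. Ni5-C6 passes from 1.88 Å at the start to 2.00 Å in the transition state. At the saddle point C6-C4 is 1.40 Å; it is 1.48 Å at the start and 1.36 Å at the end. Ni5-P2 moves from 2.23 Å at the start to 2.17 Å at the transition state and to 2.13 Å at the end. At the transition state Ni5-Br3 comes to 2.35 Å; it is 2.29 Å at the start and 2.38 Å at the end. The angle C6-Ni5-Br3 is 97° at the start, 94° in the transition structure and 92° at the end. On Ni5, C6 lies opposite P2 at the start and the former H4 opposite Br3 at the end, and no rearranged form was computed.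

OrbMol v2 aims to copy ωB97M-V/def2-TZVPD; a small network taught at this level on like steps corrected its electronic energies. All three points were computed with paired spins, as a singlet. What did the step cost? The measure is gas-phase electronic energy, from the starting form, unless said otherwise. The calculation gives a climb of 2.1 kcal/mol in electronic energy to the saddle point. A single starting conformer underlies the barrier. On the barrier in electronic energy the forecaster named 6.0 kcal/mol, which is 3.9 kcal/mol too high. The end lies at 0.1 kcal/mol in electronic energy against the start, which counts as level. One barrier of the step, forward or back, lies near the error of the method. The electronic energies contain no zero-point energy, and a hydrogen moves in this step. The correction enters the electronic energy only, and the thermal terms are the potential's own. With those terms added, the step shows a free energy barrier of 2.7 kcal/mol at 298 K and one atmosphere (Grimme's treatment of low modes). In free energy at 298 K the end lies at 1.0 kcal/mol against the start. Only this one step of the cycle was calculated.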